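`CC[C:2]([CH:1]=[CH2:8])=[CH2:6].O=C[CH:3]=[CH2:7]`

Student: If I quote a barrier for this cycloaddition, how far does the number depend on the level at which the energy is taken?

Tutor: Let us look at the step itself, and at its bonds. C8-C3 forms and C6-C7 forms; these are the two new bonds between the molecules. Within the diene `[CH2:8]=[CH:1][C:2](=[CH2:6])CC`, C8-C1 drops to a single bond and C2-C6 drops to a single bond, while C1-C2 rises to a double bond. Within the dienophile `[CH2:7]=[CH:3]C=O`, C3-C7 drops to a single bond. With labels the whole change reads `CC[C:2]([CH:1]=[CH2:8])=[CH2:6].O=C[CH:3]=[CH2:7]>>CC[C:2]1=[CH:1][CH2:8][C@H:3](C=O)[CH2:7][CH2:6]1`. The ethyl group stands on C2 and the aldehyde group on C3, and both are still there in the product `CCC1=CC[C@H](C=O)CC1`, whose ring as drawn has six members.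

At the saddle point the reacting atoms form a ring of six atoms, the arrangement is endo, and the diene is s-cis. That saddle point, and the minima on both sides of it, were optimised at B3LYP-D3(BJ)/def2-SVP in the gas phase. The other levels are single points on those same structures.

That leaves the questions open. How high is the barrier at the geometry's own level? What does each of the other two levels give for it? How do the reaction energies come out? And by how much does each of the other levels differ from the geometry's own?

A convention comes before any energy: unless something else is named, an energy here is an electronic energy at B3LYP-D3(BJ)/def2-SVP in the gas phase, and a barrier is counted from the separated molecules.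

Now to the barriers, one level after another: the barrier in electronic energy above the separated molecules in the gas phase, always with the saddle point and the minima on both sides as optimised at B3LYP-D3(BJ)/def2-SVP, comes to 7.3 kcal/mol at B3LYP-D3(BJ)/def2-SVP, 9.6 kcal/mol at PBE0-D3(BJ)/def2-TZVP and 11.6 kcal/mol at ωB97X-D/def2-SVP.

The reaction energies have their own paragraph. The geometry's own level yields a reaction energy in electronic energy between the separate, relaxed molecules of the two sides at B3LYP-D3(BJ)/def2-SVP in the gas phase that comes to -45.5 kcal/mol. Next comes a reaction energy in electronic energy between the separate, relaxed molecules of the two sides at PBE0-D3(BJ)/def2-TZVP//B3LYP-D3(BJ)/def2-SVP in the gas phase that comes to -49.5 kcal/mol. The third value is a reaction energy in electronic energy between the separate, relaxed molecules of the two sides at ωB97X-D/def2-SVP//B3LYP-D3(BJ)/def2-SVP in the gas phase that comes to -53.5 kcal/mol.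

What remains is your actual question, the shifts of the barrier, in the same order of levels. Set against B3LYP-D3(BJ)/def2-SVP, PBE0-D3(BJ)/def2-TZVP//B3LYP-D3(BJ)/def2-SVP raises the barrier, counted from the separated molecules, by 2.3 kcal/mol, both in electronic energy in the gas phase. Set against B3LYP-D3(BJ)/def2-SVP, ωB97X-D/def2-SVP//B3LYP-D3(BJ)/def2-SVP raises the barrier, counted from the separated molecules, by 4.3 kcal/mol, both in electronic energy in the gas phase.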